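Look at the two alkenes before any numbers. Both meet the same partner, nitrous oxide, `[N-:7]=[N+:1]=[O:6]`. In one reaction the alkene is `C1CC1[CH:4]=[CH2:5]`, with a cyclopropyl group on C4. In the other it is `CN(C)C(=O)[CH:4]=[CH2:5]`, with a dimethylcarbamoyl group on that same carbon. C5 is a bare methylene end in both, and nothing else in the two reactions differs.

As drawn, the cyclopropyl reaction is `[N-:7]=[N+:1]=[O:6].C1CC1[CH:4]=[CH2:5]>>C1CC1[C@@H:4]1[N:7]=[N:1][O:6][CH2:5]1` and the dimethylcarbamoyl reaction is `[N-:7]=[N+:1]=[O:6].CN(C)C(=O)[CH:4]=[CH2:5]>>CN(C)C(=O)[C@@H:4]1[N:7]=[N:1][O:6][CH2:5]1`. Two bonds form: O6-C5 closes at the methylene end and N7-C4 closes at the carbon with the group. C5-C4 drops to a single bond, O6-N1 drops to a single bond, and the product holds a ring of five atoms. The group we changed therefore sits directly on an atom that gains a bond, and its neighbour C5 gains the other one.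

A synthetic chemist has three things to ask. What does swapping the group do to the barrier? Does the new bond at C4 respond to the swap, or the one at C5? Is the ring product any different in energy?

Energies are given in electronic energy at ωB97M-V/def2-TZVP//B3LYP-D3(BJ)/def2-SVP in the gas phase and a barrier is counted from the separated molecules, unless something else is named. On the barrier itself, going from the cyclopropyl member to the dimethylcarbamoyl member lowers the barrier in electronic energy above the separated molecules at ωB97M-V/def2-TZVP//B3LYP-D3(BJ)/def2-SVP in the gas phase by 3.7 kcal/mol, from 29.7 kcal/mol to 26.0 kcal/mol.

Now to the transition states. In both, the reacting atoms form a ring of five atoms, and the dimethylcarbamoyl one is s-cis, with the carbonyl oxygen on the same side of its bond to C4 as the double bond C5-C4. Bond orders are Wiberg bond orders in the IAO basis, at B3LYP-D3(BJ)/def2-SVP.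

The bond to ask about is N7-C4, on the carbon that carries the group. Then comes O6-C5, at the methylene end. How far has each one come in the two reactions? The two members are about the same in the mean share of their change in bond order that the two forming bonds have made, the share of its change in bond order that O6-C5 has made and the share of its change in bond order that N7-C4 has made, all at the transition state.

How evenly do the two new bonds grow? The two transition states show a synchronicity of 0.94 at the transition state of the cyclopropyl member and a synchronicity of 0.99 at the transition state of the dimethylcarbamoyl member. And where does the saddle point sit along the path? The transition state is central in both members.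

Where does the step end, once the ring is closed? The reaction energy in electronic energy between the separate, relaxed molecules of the two sides at ωB97M-V/def2-TZVP//B3LYP-D3(BJ)/def2-SVP in the gas phase for the cyclopropyl member, -11.2 kcal/mol, and that for the dimethylcarbamoyl member, -11.7 kcal/mol, are about the same.

Set beside the barriers above, the barrier in electronic energy above the separated molecules at B3LYP-D3(BJ)/def2-SVP in the gas phase for the cyclopropyl member, 24.8 kcal/mol, is higher than that for the dimethylcarbamoyl member, 21.1 kcal/mol.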